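`CO[C:7]1(OC)[N:5]=[N:8][C:1](C#N)(C#N)[O:9]1`

What sits on the reacting atoms? In the five-membered ring, C7 bears two methoxy groups and C1 bears two cyano groups. Both carbons are attached to O9, so the ring closes through O9 on one side and through N5 and N8 on the other, with a double bond drawn between those two nitrogens.

The step as drawn is `CO[C:7]1(OC)[N:5]=[N:8][C:1](C#N)(C#N)[O:9]1>>CO[C:7](OC)=[O+:9][C-:1](C#N)C#N.[N:5]#[N:8]`.

The step drawn here, read from left to right, is a loss of dinitrogen from a 2,5-dihydro-1,3,4-oxadiazole to a short-lived carbonyl ylide.

Two ring bonds break: C7-N5 and N8-C1. On the right of the arrow stand dinitrogen, made of N5 and N8, and a fragment with a formal positive charge on O9 and a formal negative charge on C1.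

What should such a structure do? The forecaster reasoned that the two methoxy groups would stabilize a positive end at C7, and that the two cyano groups would stabilize a negative end at C1. It expected this stabilization to lower the barrier, and it guessed a single figure for that barrier. The forecaster argued that stretching C7-N5 would be the most favourable opening move. It expected N8-C1 to release only once the nitrogen pair had begun to gain triple-bond character. The forecaster therefore pictured a path in two stages, the first given to C7-N5 and the second to N8-C1. It reasoned that an exothermic step with stabilized charges should put the transition state at the centre of the path.

Those are claims to be tested, one at a time. The level is B3LYP-D3(BJ)/def2-SVP in the gas phase and the energies are given in electronic energy, unless something else is named; a barrier is counted from the minimum at the reactant end of the path. The charges are IAO charges and the bond orders are of Wiberg's kind, in the IAO basis.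

Where do C7-N5 and N8-C1 stand near the reactant end?

At 4% of the stretch of the path in which the bonds change the electronic energy at B3LYP-D3(BJ)/def2-SVP in the gas phase is 1.2 kcal/mol above the minimum at the reactant end of the path, with C7-N5 at 1.55 Å (bond order 0.81), N8-C1 at 1.70 Å (0.74).

Where does the transition state lie?

The transition state lies at 26% of the stretch of the path in which the bonds change.

The blind forecast that the transition state would be central does not hold: the two breaking bonds have made 36% of their change in bond order at the transition state, on average: by that measure (under 40% early, over 60% late) it is early; where it lies on the way, in per cent of the stretch, is another measure.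

How high is the climb to that saddle point?

The calculation gives a barrier in electronic energy above the minimum at the reactant end of the path at ωB97M-V/def2-TZVP//B3LYP-D3(BJ)/def2-SVP in the gas phase that comes to 10.2 kcal/mol. Beside it stands a barrier in electronic energy above the minimum at the reactant end of the path at B3LYP-D3(BJ)/def2-SVP in the gas phase that comes to 3.2 kcal/mol. The blind forecast of 25.0 kcal/mol for the barrier in electronic energy above the minimum at the reactant end of the path at B3LYP-D3(BJ)/def2-SVP in the gas phase was 21.8 kcal/mol too high.

What shape does the path take?

The blind forecast that the path would run in two stages does not hold: the path has a single stage.

On the two ring bonds, C7-N5 reaches half of its change at 39% of the stretch of the path in which the bonds change, and N8-C1 reaches half of its change at 32% of that stretch.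

Do C7-N5 and N8-C1 change together or one after the other?

The blind forecast that C7-N5 would change before N8-C1 along the path has the numbers leaning against it: they put N8-C1 ahead, though not by enough on every measure for a firm call.

How far have C7-N5 and N8-C1 gone at the middle of the stretch?

At 50% of the stretch of the path in which the bonds change the electronic energy at B3LYP-D3(BJ)/def2-SVP in the gas phase is 0.1 kcal/mol above the minimum at the reactant end of the path, with C7-N5 at 1.98 Å (bond order 0.29), N8-C1 at 2.22 Å (0.26).

At 50% of that stretch the path is not yet at its end: the energy there lies 15.4 kcal/mol above the minimum at the product end of the path. The full step comes to a reaction energy of -15.3 kcal/mol in electronic energy between the minima at the two ends of the path at B3LYP-D3(BJ)/def2-SVP in the gas phase.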